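A: The first reaction is `[H]/[N:1]=[N:2]/[CH:8](C)[CH3:12].C[OH:13]>>C[O:13][CH:8](C)[N:2]([NH2:1])[CH3:12]`, and the second reaction is `[H]/[N:14]=[CH:6]/C.[H]/N=[N:10]/[CH3:5]>>[H]/N=[N:10]\[NH:14][CH:6](C)[CH3:5]`.

B: Begin on the left of the arrow, with the group on N2.

A: Methanol meets a diazene. The diazene has a hydrogen on N1, a double bond between N1 and N2, and an isopropyl group on N2. The carbon of that group bound to N2 is C8, which carries a hydrogen, an unlabelled methyl group and the methyl group C12. Methanol brings its own methyl group on O13 and its hydroxyl hydrogen H13.

B: Now the hydroxyl group on O13.

A: O13-H13 breaks and N1-H13 forms, which hands H13 from oxygen to nitrogen. C8-O13 forms at the carbon of the isopropyl group. O13 starts with its methyl group and H13, and it ends with its methyl group and C8.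

B: And the methyl group C12.

A: C8-C12 breaks and C12-N2 forms: the methyl group leaves C8 and ends on N2. N2-N1 drops to a single bond. In the same step the atoms N1, N2, C8, C12, O13 and H13 form a ring of six atoms at the transition state.

B: Read the product off around C8.

A: C8 now carries a methoxy group, its unlabelled methyl group, its hydrogen and N2. N2 carries C8, the methyl group C12 and N1, and N1 ends as an amino group holding the former H13 beside its own hydrogen. The drawing has gained a methoxy group on carbon and a nitrogen-nitrogen single bond. The diazene double bond and the isopropyl group are gone.

B: Three bonds form and two break in that drawing, with methanol taken up on C8.

A: All barriers here stand at ωB97M-V/def2-TZVP on geometries from B3LYP-D3(BJ)/def2-SVP in the gas phase; each barrier is counted from the separated molecules. Temperature 298.15 K; zero-point and thermal terms from a frequency calculation at B3LYP-D3(BJ)/def2-SVP. The barrier of the first reaction, kind by kind, in kcal/mol: 83.2 (electronic energy), 81.0 (with zero-point energy), 80.6 (enthalpy), 92.2 (free energy, harmonic, 1 atm), 90.5 (free energy, low modes after Grimme, 1 M).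

B: Now the second reaction, and the methyl group C5 on N10.

A: Here a methyl diazene meets an imine. The diazene has a hydrogen on its unlabelled terminal nitrogen, a double bond from that nitrogen to N10, and the methyl group C5 on N10. The imine has a hydrogen on N14, a double bond between N14 and C6, and on C6 a hydrogen and a methyl group.

B: Stay with the methyl group C5.

A: N10-C5 breaks and C5-C6 forms: the methyl group leaves N10 and ends on C6. N10-N14 forms, and C6-N14 drops to a single bond. The atoms C5, C6, N14 and N10 form a ring of four atoms at the transition state.

B: And the double bond on N10?

A: It stays in the drawing: the terminal nitrogen keeps its hydrogen and its double bond to N10. The product holds a chain of three nitrogen atoms. N14 keeps its hydrogen and now carries C6 and N10, all by single bonds. C6 bears C5, the other methyl group and its hydrogen, which makes an isopropyl group on N14.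

B: Two bonds form and one breaks there, and every hydrogen stays on the atom that bore it at the start.

A: For the second reaction, in kcal/mol: 79.5 in electronic energy, 78.8 with zero-point energy, 78.2 as an enthalpy, 90.4 as a free energy (harmonic, 1 atm), 88.6 as a free energy (low modes after Grimme, 1 M). From 1 atm to 1 M both free-energy barriers fall by 1.9 kcal/mol at 298.15 K (RT ln 24.46): in each reaction two molecules become one saddle point. The low modes' treatment after Grimme moves the first reaction's barrier by +0.2 and the second's by +0.1 kcal/mol in the last step, apart from the standard state.

B: Set the two drawings next to each other.

A: Each holds a diazene, and in each a methyl group changes the atom that bears it. That methyl group arrives on nitrogen in the first reaction and leaves nitrogen in the second reaction. The isopropyl group stands at the start of the first reaction and at the end of the second reaction. The ring at the transition state has six atoms in the first reaction and four in the second reaction. The first reaction ends with a methoxy group on carbon and a single bond between its nitrogen atoms, and the second reaction ends with its nitrogen double bond still in place.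

B: Where do the bonds to hydrogen sit in each drawing?

A: Around methanol and the isopropyl diazene they sit on the methyl groups, on C8, on N1 and on O13. Around the imine and the methyl diazene they sit on the methyl groups, on C6, on N14 and on the unlabelled terminal nitrogen. With methanol on one side and the imine on the other, one or more of the bonds that form or break in the first reaction end at a hydrogen atom, in the second reaction none does; both start from two molecules and end as one; the two are paired because their electronic barriers lie within 5.0 kcal/mol, their heavy atoms within three, they share no molecule and are not of one class. The first reaction's barrier is the higher in both: by 3.7 kcal/mol in electronic energy and by 1.9 kcal/mol in free energy (low modes after Grimme, 1 M), a gap narrower by 1.8 kcal/mol. Zero-point energy changes the first reaction's barrier less the second's by -1.5, the step to enthalpy by +0.2, the step to free energy by -0.6 and the last step by +0.1 kcal/mol; a plus raises the first reaction's barrier against the second's. Of the four steps zero-point energy moves the gap most; among pairs of this kind (a hydrogen at the changing bonds in one reaction alone; both from two molecules to one) chosen as this one is, computed alike, in which one step leads at all, it is that step in 57 of every 100. Zero-point energy shifts the first reaction's barrier by -2.2 and the second reaction's by -0.7 kcal/mol; the lower of the two steps is the first reaction's.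

B: O13-H13 breaks in the hydroxyl group of methanol, on the oxygen that ends bound to C8.

A: As drawn, the first reaction starts with twelve bonds to hydrogen, the second with nine. Above 2,500 cm-1 the first reaction has twelve modes in the two separate molecules and eleven at the saddle point, the second nine and nine; in both the first count equals the number of bonds to hydrogen atoms; the first reaction has one such mode fewer at its saddle point and one bond to hydrogen that breaks, O13-H13; the second reaction has none fewer and none that breaks. Of the two zero-point steps the modes above 2,500 cm-1 give -5.2 in the first reaction and +0.5 kcal/mol in the second, the lower in the first reaction; all other modes together give +3.0 in the first and -1.2 kcal/mol in the second. In this pair, as in 67 of 100 of its kind, the lower zero-point step is that of the reaction with a hydrogen among the atoms whose bonds form or break; here every pair of the kind is counted, whichever step leads, and only the two zero-point steps are compared. The modes above 2,500 cm-1 are the stretches of the bonds to hydrogen; in the first reaction the hydrogen whose bond breaks has no such stretch at the saddle point, and that stretch's zero-point energy comes off the barrier; the modes above 2,500 cm-1 put 5.7 kcal/mol between the two zero-point steps, and all other modes together close 4.2 kcal/mol of that gap again.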